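`CC(C)(C)CN1CC[N:2](CC(C)(C)C)[C@H](C2=NCCN2)C1`

The reacting nitrogen N2 of the substrate `CC(C)(C)CN1CC[N:2](CC(C)(C)C)[C@H](C2=NCCN2)C1` carries a neopentyl group, a ring methylene carbon and a ring methine carbon. That methine carbon bears a five-membered ring with a carbon-nitrogen double bond. The substrate's other ring is six-membered and holds two nitrogens. In the bromoethane `C[CH2:6][Br:4]`, C6 carries a methyl group and Br4. The product side shows `CC(C)(C)CN1CC[N@+:2](CC(C)(C)C)([CH2:6]C)[C@H](C2=NCCN2)C1` and `[Br-:4]`. N2 bears a formal positive charge in the product, where it has four carbon neighbours. As drawn, the step is an SN2 attack on an alkyl halide by a tertiary amine. N2-C6 forms and C6-Br4 breaks. How high is the barrier of this step? Does one number describe it, or does the number change with the kind of energy and with the zero of the count?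

OrbMol v2 (a neural network potential) provided both geometries and energies. Here the measure is gas-phase electronic energy, from the separated molecules, if nothing else is said. This step has a barrier of 27.9 kcal/mol above the separated molecules, in electronic energy. The next kind of energy available is free energy. In the treatment of low modes after Grimme, each vibration's entropy lies between that of a harmonic oscillator and that of a free rotor, the softer the vibration the closer to the rotor, while zero-point energy and enthalpy stay harmonic. In free energy (low modes after Grimme, at 298 K and 1 atm), the barrier counted from the separated molecules stands 16.3 kcal/mol higher than in electronic energy. The saddle point then stands at a barrier of 44.2 kcal/mol above the isolated molecules, in free energy. The barrier is that of one starting conformer.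

From where is the barrier counted: from the separated molecules, or from the pair that the two partners form? The same saddle point carries a barrier of 34.7 kcal/mol above the complex of the two partners, in electronic energy. Counting from the two partners' complex instead of the separate molecules adds 6.8 kcal/mol to the electronic barrier. The remaining figure for this saddle point is a barrier of 37.9 kcal/mol above the partners' complex, in free energy. The potential was built to copy ωB97M-V in def2-TZVPD.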